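The reaction as drawn is `N#Cc1cccc(-c2cccc[c:8]2[N+:3]#[C-:2])c1>>N#Cc1cccc(-c2cccc[c:8]2[C:2]#[N:3])c1`. Three atoms carry it. C8 is a carbon of a benzene ring, and on it sits an isocyano group, attached through its nitrogen N3; the terminal atom of that group is C2. As drawn, N3 bears a positive formal charge and C2 a negative one, and a triple bond joins the two. The ring carbon next to C8 bears the second benzene ring, so the isocyano group stands ortho to the link between the rings. That second ring carries a cyano group meta to the same link, and this group is drawn alike on both sides of the arrow. The remaining positions of both rings hold hydrogen.

On the other side of the arrow, C8 is bound to C2, and C2 is bound by a triple bond to N3, which is now the terminal atom. The formal charges are gone, and the molecule holds two cyano groups, one on each ring. Reactant and product contain the same atoms in a different order, so the reaction is an isomerisation: an isocyano group becomes a cyano group on the same ring carbon. Counting the changes gives one bond formed and one broken: C8-C2 forms and C8-N3 breaks. The triple bond between C2 and N3 is drawn on both sides, so the two-atom unit stays whole and turns end for end on C8. No other atom changes its partners, no hydrogen moves, and no second molecule enters the equation. The question left is how high the barrier of this step is.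

Each number in a solvent rests on single points at the gas-phase geometries, in electronic energy at B3LYP-D3(BJ)/def2-SVP, and is set against the gas phase; the barrier is counted from the minimum at the reactant end of the path; up to 0.5 kcal/mol counts as about the same. The calculation finds a barrier of 42.1 kcal/mol in the gas phase for this step. In the conductor-like model acetonitrile raises the barrier by 0.7 kcal/mol and toluene raises it by 0.4 kcal/mol: the second counts as about the same as in the gas phase. In SMD acetonitrile raises the barrier by 0.1 kcal/mol and toluene leaves it unchanged to the tenth of a kcal/mol: both count as about the same as in the gas phase. The two continuum models part most for acetonitrile: SMD gives a barrier 0.6 kcal/mol lower than the conductor-like model. The charges are IAO charges. The labelled atoms are the ring carbon C8 and the isocyano nitrogen N3 and carbon C2, and at them C8-N3 breaks and C8-C2 forms. Signs aside, the labelled atoms bear about as much charge at the transition state as at the reactant end of the path. Take 100 steps computed alike whose labelled atoms bear about as much charge, signs aside, at the transition state: acetonitrile in the conductor-like model lowers the barrier in 54 of them, leaves it about the same in 33 and raises it in 13; this step is among the 13 with the higher barrier; in SMD acetonitrile leaves this step's barrier about the same.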